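`C/[N+:6]([CH2-:4])=[CH:2]\c1ccc([N+](=O)[O-])cc1.[CH:5]#[CH:7]`

Look first at what sits on the reacting atoms, and take the left-hand partner atom by atom. You have a nitrogen, N6, that carries a methyl group and the formal positive charge. Next to it stand two carbons. C4 is a methylene end with the formal negative charge. C2 bears one hydrogen and a phenyl ring, and that ring has a nitro group at the position opposite C2. The other partner is smaller: C5 and C7 are joined by a triple bond, and each of them carries one hydrogen and nothing else.

Here is the step as drawn: `C/[N+:6]([CH2-:4])=[CH:2]\c1ccc([N+](=O)[O-])cc1.[CH:5]#[CH:7]>>C[N:6]1[CH2:4][CH:7]=[CH:5][C@H:2]1c1ccc([N+](=O)[O-])cc1`

The step drawn here, read from left to right, is a 1,3-dipolar cycloaddition of an azomethine ylide to an alkyne.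

Now read the right-hand side with me. C2 is bonded to C5 and C4 is bonded to C7, so two bonds form: C2-C5 and C4-C7. Each of them joins a carbon of one partner to a carbon of the other. C5-C7 is drawn triple on the left and double on the right, and both of its carbons keep their hydrogens. C2-N6 is drawn double on the left and single on the right. Walk round the new ring and you pass N6, C4, C7, C5, C2, and then you are back at N6. The methyl group stays on N6, and the phenyl ring with its nitro group stays on C2. The product, `CN1CC=C[C@H]1c1ccc([N+](=O)[O-])cc1`, has a five-membered ring.

Before you walk along the path, you need two conventions. In this text, unless something else is named, barriers are counted from the complex of the two partners and given in electronic energy, in the gas phase, at B3LYP-D3(BJ)/def2-SVP. Also, by bond order is meant the Wiberg bond order in the IAO basis.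

Now follow the path from the reactant end, and keep your eye on the pairs C2 and C5, C4 and C7. The point at 3% of the stretch of the path in which the bonds change has an electronic energy at B3LYP-D3(BJ)/def2-SVP in the gas phase of 1.8 kcal/mol above the complex of the two partners, with 2.74 Å for C2-C5 (bond order 0.07), 2.72 Å for C4-C7 (0.08).

Where does the transition state lie? The transition state lies at 28% of the stretch of the path in which the bonds change.

How high is it? The climb comes out as a 4.6 kcal/mol barrier at B3LYP-D3(BJ)/def2-SVP in the gas phase, in electronic energy, above the complex of the two partners. Beside it stands a 5.0 kcal/mol barrier at ωB97M-V/def2-TZVP//B3LYP-D3(BJ)/def2-SVP in the gas phase, in electronic energy, above the complex of the two partners.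

Is this transition state early or late? Early or late is judged here by the bond orders: on average the two forming bonds have come 21% of their way at the transition state (early under 40%, late over 60%), which makes it early; the place on the way, in per cent of the stretch, is a second measure. Along the path the bonds change in one stage.

Now look at those same four carbons, C2, C5, C4 and C7, at the transition state. The point at 28% of the stretch of the path in which the bonds change has an electronic energy at B3LYP-D3(BJ)/def2-SVP in the gas phase of 4.6 kcal/mol above the complex of the two partners, with 2.48 Å for C2-C5 (bond order 0.20), 2.37 Å for C4-C7 (0.25).

The point at 28% of that stretch is not the path's end: its energy stands 78.7 kcal/mol above the minimum at the product end of the path. Across the whole step, the calculation gives a reaction energy of -74.1 kcal/mol at B3LYP-D3(BJ)/def2-SVP in the gas phase, in electronic energy, between the minima at the two ends of the path.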